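The methoxy member: `C[c:10]1[n:5][n:1][cH:8][n:3][n:2]1.CO[CH:7]=[CH2:9]>>CO[C@H:7]1[C@:10]2(C)[N:5]=[N:1][C@@H:8]([N:3]=[N:2]2)[CH2:9]1`. The hydrogen member: `C[c:10]1[n:5][n:1][cH:8][n:3][n:2]1.[CH2:7]=[CH2:9]>>C[C@@:10]12[N:5]=[N:1][C@@H:8]([N:3]=[N:2]1)[CH2:9][CH2:7]2`. As drawn, from left to right, either reaction is a Diels-Alder reaction of an azine with an alkene or allene.

One change between the two: the methoxy member has a methoxy group on C7, and the hydrogen member has a hydrogen there. C7 is one of the alkene carbons and takes a new bond in both reactions, so the varied group sits directly on a reacting atom. The azine is the same in both: a tetrazine, a six-membered ring running C10, N5, N1, C8, N3, N2, with a methyl group on C10 and a hydrogen on C8. Its partner is methyl vinyl ether in the methoxy member and ethylene in the hydrogen member, with C7 and C9 as the alkene carbons. Two bonds form: C10-C7 and C8-C9. C7-C9 drops to a single bond, and nothing breaks as drawn. In the old ring, N2-N3 and N5-N1 rise to double bonds, while C10-N2, C10-N5, N3-C8 and N1-C8 drop to single bonds. Each product is bicyclic, with C10 and C8 as bridgeheads joined by three two-atom bridges: N2-N3, N5-N1 and C7-C9. All four nitrogens stay in the product, and the methyl group stays on C10.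

No lower barrier is named where the two lie within 1.0 kcal/mol; a barrier means, for both members, the height above the separated molecules; both media use one set of geometries, optimised in the gas phase; the barriers are given in electronic energy, all of them at B3LYP-D3(BJ)/def2-SVP. The barriers in the gas phase are 9.7 kcal/mol for the methoxy member and 8.6 kcal/mol for the hydrogen member, a gap of 1.1 kcal/mol with the hydrogen member as the lower. In a conductor-like polarizable continuum model of toluene one finds a barrier of 9.1 kcal/mol for the methoxy member and of 8.1 kcal/mol for the hydrogen member, a gap of 1.0 kcal/mol: too close to call. With the change of medium the methoxy member's barrier moves by -0.6 kcal/mol and the hydrogen member's by -0.5 kcal/mol; the hydrogen member's barrier less the methoxy member's makes a gap of -1.1 kcal/mol before the change and of -1.0 kcal/mol after, a move of 0.1 kcal/mol. Over 406 counted pairs, made of 314 reactions of this class, a gap moves by 0.3 kcal/mol in the median where a barrier moves by 0.5 kcal/mol (sizes alone), and by 0.7 kcal/mol or less in eight pairs of ten; where the gap is called in the gas phase, in 254 pairs, the order holds in the conductor-like model of toluene in 222, turns in none and is too close to call in 32; this pair is one of those counted. Turning to a further pair of the class, take the gap in the gas phase as the estimate of the gap in the conductor-like model of toluene, usually to within 0.7 kcal/mol; the barriers themselves move somewhat further: 0.5 kcal/mol in the median against 0.3 kcal/mol, less than twice as far; the 0.7 kcal/mol comes from the spread of the gaps' moves and says nothing of the error of the continuum model. This pair's gap moves by 0.1 kcal/mol, within the allowance of 0.7 kcal/mol; and the order that is called in the gas phase cannot be called in the conductor-like model of toluene.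

How often such an estimate holds was counted on some computed cases of the class; for further cases it may hold less often.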